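Start with the groups on the reacting atoms, as drawn in `CCOC(=O)[C:4]#[N+:9][O-:6].C[C:2]#[C:5]Br>>CCOC(=O)[c:4]1[n:9][o:6][c:2](C)[c:5]1Br`: an ethyl ester group sits on C4, a methyl group on C2 and a bromine atom on C5. As drawn, from left to right, this step is a 1,3-dipolar cycloaddition of a nitrile oxide to an alkyne. What does each molecule bring? The nitrile oxide brings the chain of C4, N9 and O6: C4 is triply bonded to N9, N9 bears a formal positive charge, and O6 bears a formal negative charge. The alkyne brings C2 and C5, joined by a triple bond. Which bonds are new? Two form: C4-C5 joins the carbon with the ester group to the carbon with the bromine atom, and O6-C2 joins the oxygen to the carbon with the methyl group. Does any atom leave? You can check that none does: the product holds every atom of both molecules. And what becomes of the triple bonds? In the product, C4-N9 and C5-C2 are drawn as bonds of a five-membered ring, in which O6 stands between N9 and C2, and neither formal charge remains. Nothing was optimised in a solvent model: the gas-phase geometries are kept, and the energy in such a model is computed on them as they are; each barrier stands above the separated molecules; all barriers rest on electronic energies from B3LYP-D3(BJ)/def2-SVP. This step's barrier stands at 12.2 kcal/mol in the gas phase and at 13.1 kcal/mol in a conductor-like polarizable continuum model of toluene: the change of medium shifts the barrier by +0.9 kcal/mol. Across the 285 steps counted in this class, the median shift of the barrier is +1.1 kcal/mol; eight of ten lie between +0.6 kcal/mol and +1.6 kcal/mol; this step, itself counted, lies within that span. With a further step of the class in view, the barrier in the conductor-like model of toluene is estimated as the one in the gas phase plus 1.1 kcal/mol, plus or minus 0.5 kcal/mol (so far does the span reach from its median); that margin is on the change of medium alone. With this step's own numbers the rule reads 12.2 kcal/mol plus 1.1 kcal/mol, or 13.3 kcal/mol; computed in the conductor-like model of toluene, the barrier is 13.1 kcal/mol; the two lie 0.2 kcal/mol apart, inside the margin; without the 1.1 kcal/mol of the rule the gap is 0.9 kcal/mol.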